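The bonds to be made and broken can be read off `CC(=O)[C:6]#[N+:5][O-:3].O=C[CH:9]=[CH2:1]>>CC(=O)[C:6]1=[N:5][O:3][C@@H:9](C=O)[CH2:1]1`. C6-C1 forms and O3-C9 forms: these are the two new bonds. C6-N5 drops to a double bond, and C1-C9 drops to a single bond. N5-O3 is drawn single on both sides. No bond is drawn as breaking outright, and no atom leaves either partner.

What does each partner bring? The nitrile oxide `CC(=O)[C:6]#[N+:5][O-:3]` has a chain of three atoms, C6, N5 and O3. C6 is triply bonded to N5, which bears a formal positive charge, and O3 at the far end bears a formal negative charge. C6 also carries the acetyl group. Acrolein, `[CH2:1]=[CH:9]C=O`, brings the double bond C1-C9. C1 is the methylene end, and C9 carries one hydrogen and the formyl group.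

Which end meets which? The labels settle this. C6, the carbon end of the chain, joins the methylene end C1. O3, the oxygen end of the chain, joins C9. The formyl group therefore ends up on the carbon bonded to the ring oxygen.

What comes out? Walk round the product `CC(=O)[C:6]1=[N:5][O:3][C@@H:9](C=O)[CH2:1]1`: C6, N5, O3, C9, C1 and back to C6. That is a five-membered ring. It holds one double bond, between C6 and N5. The acetyl group stays on C6 and the formyl group stays on C9, which is a stereocentre as drawn. C1 is now a ring methylene. The product is drawn with no formal charges. Neither carbonyl group stands among the bonds that change.

What lies between the two ends of the step? C6-C1 and O3-C9 form in the same step, and at the saddle point the reacting atoms form a ring of five atoms.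

How high is the barrier to that saddle point?

Each number in a solvent rests on single points at the gas-phase geometries, in electronic energy at B3LYP-D3(BJ)/def2-SVP, and is set against the gas phase; the barrier is counted from the complex of the two partners; up to 0.5 kcal/mol counts as about the same. The calculation finds a barrier of 12.1 kcal/mol in the gas phase. For acetonitrile, the conductor-like model lowers the barrier by 1.9 kcal/mol; SMD lowers it by 2.1 kcal/mol. For toluene, the conductor-like model lowers the barrier by 1.0 kcal/mol; SMD lowers it by 0.8 kcal/mol. In the conductor-like model the barrier comes out 0.9 kcal/mol lower in acetonitrile than in toluene.

Charges are IAO charges. The labelled atoms are C6, N5 and O3 of the nitrile oxide and C1 and C9 of acrolein; at them C6-C1 and O3-C9 form, C6-N5 drops to a double bond, C1-C9 drops to a single bond, and N5-O3 is drawn single on both sides. Signs aside, the labelled atoms bear 0.13 e less charge at the transition state than at the reactant end of the path. In every 100 steps computed alike whose labelled atoms bear over 0.10 e less charge, signs aside, at the transition state, acetonitrile in the conductor-like model lowers the barrier in 31, raises it in 33 and leaves it about the same in 36: this step belongs to the 31 with the lower barrier; in SMD acetonitrile lowers this step's barrier.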